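Student: In this step, `CO/[CH:6]=[CH:7]/[CH:3]=[CH2:9].O=C1C=C(Br)C(=O)[CH:8]=[CH:4]1>>CO[C@H:6]1[CH:7]=[CH:3][CH2:9][C@@H:4]2C(=O)C=C(Br)C(=O)[C@H:8]12`, which bonds have to be made and which broken, atom by atom?

The step drawn here, read from left to right, is a Diels-Alder reaction.

Two new bonds have to be made, C9-C4 and C6-C8, and each joins a carbon of one reactant to a carbon of the other. No pair of bonded atoms comes apart in the drawing; the change in the remaining bonds is one of bond type. C9-C3 drops to a single bond, C7-C6 drops to a single bond and C4-C8 drops to a single bond, while C3-C7 rises to a double bond.

Now the molecules. The diene is `[CH2:9]=[CH:3]/[CH:7]=[CH:6]/OC`, an open chain of four carbons running C6, C7, C3, C9. The methoxy group stands on C6, and C9 is a plain methylene end. The dienophile is `O=C1[CH:4]=[CH:8]C(=O)C(Br)=C1`, a bromobenzoquinone: a six-membered ring with two carbonyl groups, whose reacting double bond is C4-C8. Each of these two carbons carries one hydrogen, and the bromine stands on neither of them.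

The product is `CO[C@H:6]1[CH:7]=[CH:3][CH2:9][C@@H:4]2C(=O)C=C(Br)C(=O)[C@H:8]12`, a single molecule with two six-membered rings that share C4-C8. The new ring holds C6, C7, C3, C9, C4 and C8. As drawn, C6, C4 and C8 are stereocentres of the product. At the transition state the reacting atoms form a ring of six atoms, and its shape is exo.

The class is one in which two molecules become one; energies, geometries and harmonic frequencies alike come from B3LYP-D3(BJ)/def2-SVP, gas phase; a reaction energy here is the product side's energy less the reactant side's, taken between the separate, relaxed molecules of the two sides; each species counts as an ideal gas at 1 atm, 298.15 K. The correction of this step is +18.7 kcal/mol: its reaction energy is -37.0 kcal/mol in electronic energy and -18.3 kcal/mol in free energy. Two molecules end as one, so free motion has turned into vibration: the entropy term alone comes to +15.3 kcal/mol; the rest of the correction, +3.4 kcal/mol, is zero-point energy and thermal enthalpy. Taking every class together, over 22,021 computed steps in which two molecules become one, none larger than 28 non-hydrogen atoms, around a median of +18.1 kcal/mol, four in five of the corrections lie from +16.1 kcal/mol to +19.7 kcal/mol; for a similar step of a class not counted here: add 18.1 kcal/mol to its electronic reaction energy; margin 2.0 kcal/mol. That count is mostly of cycloadditions, though, and a whole class of any kind can lie outside its margin, often at about 15 kcal/mol. Set apart as this class, 4,078 counted steps show a median correction of +18.9 kcal/mol, with +17.3 kcal/mol to +19.7 kcal/mol for four in five; this step's own correction lies inside that range. The finer rule puts the reaction energy in free energy of a further step of the class at its electronic reaction energy plus 18.9 kcal/mol, margin 1.6 kcal/mol (how far that range reaches from its median); neither margin says how accurate a reaction energy is at this level: each measures the spread of the correction. On this step the coarser rule gives -18.9 kcal/mol against -18.3 kcal/mol computed: 0.6 kcal/mol apart, inside the coarser rule's margin of 2.0 kcal/mol. Worked with the class's median, -37.0 kcal/mol plus 18.9 kcal/mol comes to -18.1 kcal/mol, 0.2 kcal/mol from the computed -18.3 kcal/mol, inside the class's margin of 1.6 kcal/mol; on this step the class's rule is the closer of the two.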